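Which groups sit on the reacting atoms of `CC(=O)C[S:5]C.C1CC1[CH2:2][Br:4]>>CC(=O)C[S@@+:5](C)[CH2:2]C1CC1.[Br-:4]`? S5 is bonded to a methyl group and to a methylene group, and that methylene carries a ketone carbonyl. C2 is bonded to Br4 and to a cyclopropyl ring. What must change can be read off as well: S5-C2 forms and C2-Br4 breaks. The left side shows two neutral molecules. The right side shows S5 bonded to three carbon atoms with a positive formal charge, and bromide as a free anion. As drawn, from left to right, this step is a bimolecular alkylation of a sulfide by an alkyl halide to a sulfonium salt.

What can be claimed before any energy is known? Two quantities need an estimate: the height of the barrier and the balance between the two sides. The forecaster expected a barrier typical of a sulfide attacking a primary bromide in a polar aprotic solvent. It reasoned that the ketone one carbon away from S5 would lower the nucleophilicity of the sulfur. It reasoned that the branching next to C2 would add to the barrier as well. The forecaster expected the products to lie slightly above the reactants. It judged that the ketone would destabilize the cation, and that bromide solvation and the new carbon-sulfur bond would compensate.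

Those are estimates, and a sceptic asks next what any quoted number stands on. The convention comes first: unless something else is named, an energy here is an electronic energy at ωB97M-V/def2-TZVP on geometries from B3LYP-D3(BJ)/ma-def2-SVP (with p functions on hydrogen) in a conductor-like polarizable continuum model of acetonitrile, and a barrier is counted from the separated molecules; the geometries were optimised in that medium too. How high is the saddle point, then? The calculation gives a barrier of 17.0 kcal/mol in electronic energy above the separated molecules at ωB97M-V/def2-TZVP//B3LYP-D3(BJ)/ma-def2-SVP (with p functions on hydrogen) in a conductor-like polarizable continuum model of acetonitrile. As to the height of the climb, the blind forecast of 23.0 kcal/mol for the barrier in electronic energy above the separated molecules at ωB97M-V/def2-TZVP//B3LYP-D3(BJ)/ma-def2-SVP (with p functions on hydrogen) in a conductor-like polarizable continuum model of acetonitrile was 6.0 kcal/mol too high.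

Above what, though? The separated molecules are one zero, and the complex of the two partners is a second. Counted from that complex, the same saddle point carries a barrier of 19.8 kcal/mol in electronic energy above the complex of the two partners at ωB97M-V/def2-TZVP//B3LYP-D3(BJ)/ma-def2-SVP (with p functions on hydrogen) in a conductor-like polarizable continuum model of acetonitrile. How far apart do the two zeros lie? Counted from the complex of the two partners the barrier in electronic energy at B3LYP-D3(BJ)/ma-def2-SVP (with p functions on hydrogen) in a conductor-like polarizable continuum model of acetonitrile is 3.7 kcal/mol higher than counted from the separated molecules. One caution: in a basis of this size each partner borrows the other's basis functions once the two are close, which lowers the complex and the transition state by a few kcal/mol against the separated molecules (basis-set superposition).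

Next, what happens to the number when the structures stay fixed and only the method changes? With the saddle point and the minima on both sides kept as optimised at B3LYP-D3(BJ)/ma-def2-SVP (with p functions on hydrogen), the barrier in electronic energy above the separated molecules in a conductor-like polarizable continuum model of acetonitrile comes to 9.4 kcal/mol at B3LYP-D3(BJ)/ma-def2-SVP (with p functions on hydrogen), 10.3 kcal/mol at B3LYP-D3(BJ)/def2-TZVP, 14.6 kcal/mol at PBE0-D3(BJ)/def2-TZVP, 17.1 kcal/mol at ωB97X-D/def2-TZVP and 17.0 kcal/mol at ωB97M-V/def2-TZVP.

And where does the step lead? The step ends with a reaction energy in electronic energy between the minima at the two ends of the path at ωB97M-V/def2-TZVP//B3LYP-D3(BJ)/ma-def2-SVP (with p functions on hydrogen) in a conductor-like polarizable continuum model of acetonitrile that comes to -5.8 kcal/mol. The same path shows a reaction energy in electronic energy between the minima at the two ends of the path at B3LYP-D3(BJ)/ma-def2-SVP (with p functions on hydrogen) in a conductor-like polarizable continuum model of acetonitrile that comes to -5.7 kcal/mol. A third count brings a reaction energy in electronic energy between the separate, relaxed molecules of the two sides at ωB97M-V/def2-TZVP//B3LYP-D3(BJ)/ma-def2-SVP (with p functions on hydrogen) in a conductor-like polarizable continuum model of acetonitrile that comes to -5.2 kcal/mol. The blind forecast of 1.0 kcal/mol for the reaction energy in electronic energy between the separate, relaxed molecules of the two sides at ωB97M-V/def2-TZVP//B3LYP-D3(BJ)/ma-def2-SVP (with p functions on hydrogen) in a conductor-like polarizable continuum model of acetonitrile was 6.2 kcal/mol too high.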